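Let us look at what the forecaster had on the board: the structures, the bonds that change, the level and the medium. It could see no computed energy and no computed length. We write the reaction out: `CCS[C@:3](C)([N@H+:4]1C[C@H]2CCCC[C@H]2C[C@H]1C(=O)[C@@H](CCC(=O)O)NC(=O)c1cccc(Cl)c1)[O-:8].c1cc[c:5]([nH:2]c1)=[O:6]>>OC(=O)CC[C@H](C([C@H]1[N:4](C[C@@H]2[C@H](C1)CCCC2)[C@@:3]([OH:8])(C)SCC)=O)NC(=O)c1cc(ccc1)Cl.[OH:6][c:5]1[n:2]cccc1`

As drawn, the step is a proton relay via 2-pyridone which converts a zwitterionic tetrahedral adduct into the neutral one.

On the left, C3 bears the sulfur, a methyl group, O8 with its negative charge and N4 with its positive charge. N4 carries H4. In the pyridone, N2 carries H2 and O6 is double-bonded to C5. Between the two sides O8-H2 and H4-O6 form, while N4-H4 and N2-H2 break.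

The forecaster reasoned that charge separation on atoms bonded to the same carbon would be very costly in the gas phase. It reasoned that O8 would be a very strong base and that H4 would be strongly acidic. The step should be strongly downhill, so the transition state should come early. The forecaster pictured the partners lying tight, with O8 pulling firmly on H2 and O6 close to H4. It judged that a small compression of the ring and some reorganisation of the contacts should be enough, and it guessed its barrier from that picture.

For the lengths, the forecaster reasoned that O8 would be the stronger driving partner, so O8-H2 should be well developed at the transition state. It expected the pyridone to become pyridonate-like as it gave up H2, and it expected O6 to become much more basic. That basicity should draw H4 off N4 in the same motion. The forecaster expected H4 to have moved less than H2, so H4-O6 should remain clearly longer than a normal hydroxyl bond.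

Now we turn to the calculation. Both energies and geometries come from a neural network potential, OrbMol v2. For what follows, energies are gas-phase electronic energy, counted from the reactant-side minimum; in that minimum the molecules form a single complex.

For the step as a whole we write down a reaction energy that comes to -4.5 kcal/mol between the two end minima, where the products lie together as one complex. How high is the climb? The calculation returns a barrier of 3.9 kcal/mol. The blind forecast of 2.0 kcal/mol for the barrier turned out 1.9 kcal/mol too low. The start is one located arrangement of the partners, in one conformer, which need not be the lowest.

Now to the bonds themselves. The bond orders are Wiberg values, by GFN2-xTB.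

We take the two bonds that break. The reactant has N2-H2 of length 1.05 Å at the path's start and N4-H4 measuring 1.04 Å at the path's reactant end. N2-H2 in the transition structure, 1.34 Å, is longer than N4-H4, 1.09 Å. The same two bonds carry an N2-H2 bond order of 0.37 in the transition state and an N4-H4 bond order of 0.70. Three bonds between heavier atoms go on the board next, with a C3-O8 bond order of 1.16, an N4-C3 bond order of 0.82 and an O6-C5 bond order of 1.40.

That leaves the two bonds that form. In the product we note O8-H2 at 0.99 Å at the product end of the path. The optimised saddle point shows O8-H2 measuring 1.16 Å at the transition state. The guess of 1.20 Å for O8-H2 was 0.04 Å too long. This bond carries an O8-H2 bond order of 0.50.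

The other forming bond comes with an H4-O6 bond order of 0.18. In the product we note H4-O6 measuring 0.99 Å at the end of the path. The saddle point shows H4-O6 of length 1.52 Å in the transition state. The guess of 1.40 Å for H4-O6 turned out 0.12 Å too short. The potential was trained to match ωB97M-V in def2-TZVPD. A shift fitted to DFT on like steps lowered the energy of the saddle point by three tenths of a kcal/mol. Zero-point energy is missing from the electronic energies, while a hydrogen moves in this step.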